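`c1ccc([N-:4][N+:8]#[CH:1])cc1.FC(F)(F)OC[C:2]#[CH:5]>>FC(F)(F)OC[c:2]1[n:4](-c2ccccc2)[n:8][cH:1][cH:5]1`

`c1ccc([N-:4][N+:8]#[CH:1])cc1.FC(F)(F)C[C:2]#[CH:5]>>FC(F)(F)C[c:2]1[n:4](-c2ccccc2)[n:8][cH:1][cH:5]1`

Read from left to right, both reactions drawn here are of one class: each is a 1,3-dipolar cycloaddition of a nitrile imine to an alkyne.

What stays the same in both is the nitrile imine. It is a chain of three atoms: C1 carries one hydrogen and is triple-bonded to N8, N8 has the formal plus charge, and N4 has the formal minus charge and carries a phenyl ring. The core of the alkyne stays too: C2 is triple-bonded to C5, C5 is the terminal carbon with its hydrogen, and C2 carries a methylene carbon.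

Two bonds form, alike in both reactions. C1-C5 closes between the carbon end of the chain and the terminal alkyne carbon, and N4-C2 closes between the phenyl-bearing nitrogen and the inner alkyne carbon. No bond is drawn as breaking. C1, N8, N4, C2 and C5 end up in a ring of five atoms, and C1-N8 and C5-C2, both drawn triple on the left, are bonds of that ring on the right.

Now the one change. The trifluoromethoxy member has a trifluoromethoxy group on the methylene carbon, attached through its oxygen. The trifluoromethyl member has a trifluoromethyl group on that methylene, attached through its carbon. Only the methylene stands between the group and C2, the atom that takes the new bond to N4.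

Each product is a pyrazole with the phenyl ring on N4 and the methylene with its group on the neighbouring C2, while C5 and C1 keep their hydrogens. The trifluoromethoxy member gives `FC(F)(F)OCc1ccnn1-c1ccccc1`, and the trifluoromethyl member gives `FC(F)(F)Cc1ccnn1-c1ccccc1`.

Both members' barriers are counted from the separated molecules; at 1.0 kcal/mol or less a gap counts as too close to call; no structure is optimised anew for either level: the geometries are those of B3LYP-D3(BJ)/def2-SVP; every barrier below is an electronic energy in the gas phase.

At M06-2X/def2-TZVP, the trifluoromethoxy member has a barrier of 6.8 kcal/mol and the trifluoromethyl member one of 8.1 kcal/mol; between the two lies a gap of 1.3 kcal/mol, the trifluoromethoxy member being the lower.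

At ωB97M-V/def2-TZVP the barrier is 5.3 kcal/mol for the trifluoromethoxy member and 6.6 kcal/mol for the trifluoromethyl member: the trifluoromethoxy member has the lower one, by 1.3 kcal/mol.

From M06-2X/def2-TZVP to ωB97M-V/def2-TZVP the trifluoromethoxy member's barrier moves by -1.5 kcal/mol and the trifluoromethyl member's by -1.5 kcal/mol: taken as the trifluoromethyl member's barrier less the trifluoromethoxy member's, the gap is +1.3 kcal/mol before the change and after, no move to the tenth.

With 97 pairs of 120 reactions of this class counted, a gap moves by 0.2 kcal/mol in the median where a barrier moves by 1.6 kcal/mol (sizes alone), and by 0.6 kcal/mol or less in eight pairs of ten; of the 60 pairs whose gap is called at M06-2X/def2-TZVP, the order is kept at ωB97M-V/def2-TZVP by 56, turned round by none and too close to call for 4; the count holds this pair too.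

When a further pair of the class is taken up, what the gap is at M06-2X/def2-TZVP serves as the estimate at ωB97M-V/def2-TZVP, and 0.6 kcal/mol is what eight of ten keep within; against a gap's 0.2 kcal/mol, a barrier's own median move is 1.6 kcal/mol: twice as much or more; these numbers leave aside how near either level comes to the truth.

The gap of this pair moves by 0.0 kcal/mol, which lies within the 0.6 kcal/mol of eight in ten; the pair's order holds: the trifluoromethoxy member has the lower barrier at M06-2X/def2-TZVP and at ωB97M-V/def2-TZVP.

How often such an estimate holds was counted on some computed cases of the class; for further cases it may hold less often.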